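Let us start with what is drawn. The three-atom partner `[CH:4]#[N+:9][NH-:3]` has a carbon end, C4, bearing one hydrogen, a central N9 with a formal positive charge, and a terminal N3 with one hydrogen and a formal negative charge. The alkene `CC(C)(C)OC(=O)[CH:7]=[CH2:6]` has a methylene end, C6, and an inner carbon, C7, which carries the tert-butyl ester group. In the product `CC(C)(C)OC(=O)[C@H:7]1[CH:4]=[N:9][NH:3][CH2:6]1` the bonds C4-C7 and N3-C6 are new bonds, C7-C6 drops to a single bond, C4-N9 drops to a double bond, and the reacting atoms form a ring of five atoms at the saddle point, with the ester carbonyl group s-cis to the reacting C7-C6 bond.

How high is the climb? The forecaster reasoned that the two partners should suit each other well in their frontier orbitals. It reasoned that a three-atom partner without stabilising aryl groups should be high in energy and should react readily, so that the barrier would be moderate. For the reaction energy the forecaster argued that two pi bonds would be traded for two sigma bonds, and it expected a strongly negative value.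

Now we need an energy, and with it a convention: unless something else is named, an energy here is an electronic energy at ωB97M-V/def2-TZVP on geometries from B3LYP-D3(BJ)/def2-SVP in the gas phase, and a barrier is counted from the separated molecules. For the saddle point we then write on the board a barrier in electronic energy above the separated molecules at ωB97M-V/def2-TZVP//B3LYP-D3(BJ)/def2-SVP in the gas phase that comes to 3.4 kcal/mol. The blind forecast of 9.5 kcal/mol for the barrier in electronic energy above the separated molecules at ωB97M-V/def2-TZVP//B3LYP-D3(BJ)/def2-SVP in the gas phase came out 6.1 kcal/mol too high. Across the whole step the calculation finds a reaction energy of -66.7 kcal/mol in electronic energy between the separate, relaxed molecules of the two sides at ωB97M-V/def2-TZVP//B3LYP-D3(BJ)/def2-SVP in the gas phase. On that second quantity, the blind forecast of -52.0 kcal/mol for the reaction energy in electronic energy between the separate, relaxed molecules of the two sides at ωB97M-V/def2-TZVP//B3LYP-D3(BJ)/def2-SVP in the gas phase came out 14.7 kcal/mol too high.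

The same saddle point carries other numbers, and we walk through the kinds of energy in turn. As a start, going from electronic energy to electronic energy with zero-point energy at B3LYP-D3(BJ)/def2-SVP in the gas phase raises the barrier, counted from the separated molecules, by 1.5 kcal/mol. Next, going from electronic energy to enthalpy at B3LYP-D3(BJ)/def2-SVP in the gas phase moves the barrier, counted from the separated molecules, by 0.8 kcal/mol, which counts as about the same. The step after that is the one we underline: going from electronic energy to free energy (harmonic, 1 atm) at B3LYP-D3(BJ)/def2-SVP in the gas phase raises the barrier, counted from the separated molecules, by 13.1 kcal/mol. That gives us a barrier in free energy (harmonic, 1 atm) above the separated molecules at ωB97M-V/def2-TZVP//B3LYP-D3(BJ)/def2-SVP in the gas phase that comes to 16.5 kcal/mol. The treatment of low modes after Grimme lets the entropy of each vibration lie between that of a harmonic oscillator and that of a free rotor, closer to the rotor the softer the vibration, while zero-point energy and enthalpy stay harmonic. With it we obtain a barrier in free energy (low modes after Grimme, 1 atm) above the separated molecules at ωB97M-V/def2-TZVP//B3LYP-D3(BJ)/def2-SVP in the gas phase that comes to 17.2 kcal/mol. Changing the standard state as well leaves us with a barrier in free energy (low modes after Grimme, 1 M) above the separated molecules at ωB97M-V/def2-TZVP//B3LYP-D3(BJ)/def2-SVP in the gas phase that comes to 15.3 kcal/mol.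

What remains is the starting point of the count. The two partners form a complex, and from there the optimised structures yield a barrier in electronic energy above the complex of the two partners at ωB97M-V/def2-TZVP//B3LYP-D3(BJ)/def2-SVP in the gas phase that comes to 9.6 kcal/mol. In free energy the same zero brings a barrier in free energy (low modes after Grimme, 1 atm) above the complex of the two partners at ωB97M-V/def2-TZVP//B3LYP-D3(BJ)/def2-SVP in the gas phase that comes to 11.7 kcal/mol.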